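In `CCC[C:7]#[N+:2][CH2-:3].C[N:8]=[CH2:1]>>CCC[C:7]1=[N:2][CH2:3][N:8](C)[CH2:1]1` the bonds to be made are C7-C1 and C3-N8, and C1-N8 drops to a single bond while C7-N2 drops to a double bond. As drawn, from left to right, this step is a 1,3-dipolar cycloaddition of a nitrile ylide to an imine. Partner A is `[CH2-:3][N+:2]#[C:7]CCC`, which bears N2, C3 and C7, and partner B is `[CH2:1]=[N:8]C`, which bears C1 and N8. All atoms of both partners end up in one molecule, whose ring holds five atoms. In partner A, N2 links C3 to C7; C3 is a methylene end and C7 carries a propyl chain. In partner B, C1 is a methylene end and N8 carries a methyl group. Each new bond thus joins a carbon of partner A to an atom of partner B: C7 to the methylene carbon C1, and the methylene carbon C3 to N8.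

Do the two new bonds build up in one movement, or does one exist before the other starts? How far has each come at the transition state? Which partner gives up charge, and what does it cost to bend each partner into shape?

By bond order is meant the Wiberg bond order in the IAO basis, by charge the IAO charge, at B3LYP-D3(BJ)/def2-SVP. The optimised saddle point shows lengths of 2.30 Å for C7-C1 and 2.40 Å for C3-N8 at the transition state. With the ring closed, the structure has a C7-C1 distance of 1.52 Å at the product end of the path and a C3-N8 distance of 1.46 Å. The path has a single stage, and along the path C7-C1 and C3-N8 change together. In terms of bond order, C7-C1 has covered 29% of the way to its product bond order at the transition state, and C3-N8 has covered 22% of the way to its product bond order. The two forming bonds have made 26% of their change in bond order on average, and this is an early transition state. Within the partners, the calculation has a bond order of 1.69 for C1-N8 at the transition state and a bond order of 1.50 for C3-N2.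

Charge moves between the molecules as well: partner A has given up 0.16 e of charge at the transition state, and partner B has taken up 0.16 e of charge at the transition state. Partner A holds C3 with a charge of -0.29 e at the reactant end of the path and C3 with a charge of -0.18 e at the transition state. Partner B holds N8 with a charge of -0.24 e at the reactant end of the path and N8 with a charge of -0.31 e at the transition state.

Turning to energy, here the level is ωB97M-V/def2-TZVP//B3LYP-D3(BJ)/def2-SVP in the gas phase, energies are told in electronic energy and a barrier is measured from the complex of the two partners, save where something else is named. Bending the partners into their saddle-point shapes is a price paid by each: the electronic distortion energy of partner A at B3LYP-D3(BJ)/def2-SVP in the gas phase, 11.0 kcal/mol, is larger than that of partner B, 4.8 kcal/mol. Set against this cost is an electronic interaction energy of -13.2 kcal/mol between the two distorted partners at the transition state at B3LYP-D3(BJ)/def2-SVP in the gas phase. How high is the step? The calculation arrives at a barrier that comes to 9.1 kcal/mol in electronic energy above the complex of the two partners at ωB97M-V/def2-TZVP//B3LYP-D3(BJ)/def2-SVP in the gas phase. Where does the step end? The path closes with a -66.0 kcal/mol reaction energy in electronic energy between the minima at the two ends of the path at ωB97M-V/def2-TZVP//B3LYP-D3(BJ)/def2-SVP in the gas phase.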